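On seeing the structures, the forecaster pictured a cyclic fragmentation in which six atoms would reorganise at once. The reaction under discussion is `C[C:7](O)([OH:9])[O:5][C:2](C)(O)[CH3:4]>>C[C:7](O)=[O:9].C[C:2](O)=[O:5].[CH4:4]`, and its reactant is `C[C:2]([CH3:4])(O)[O:5][C:7](C)(O)[OH:9]`. What can be read off the drawing is this. C7 bears a methyl group, a hydroxyl group, the hydroxyl oxygen O9 with its hydrogen H9, and the bridging oxygen O5. C2 bears O5, a hydroxyl group and two methyl groups, one of which is C4. Between the reactant and the products C4-H9 forms, O9-H9 breaks, C7-O5 breaks and C2-C4 breaks. In the drawn structures C7-O9 rises to a double bond and C2-O5 rises to a double bond. The products are three molecules: `CC(=O)O` twice, and methane, `[CH4:4]`. The reacting atoms C2, C4, H9, O9, C7 and O5 make up a ring of six at the transition state.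

The forecaster reasoned that the hard part would be handing a hydrogen from oxygen to a departing methyl carbon. It thought such a carbon should be a poor acceptor of hydrogen, and it thought that the carbon-carbon bond to be cleaved should be strong. The forecaster argued that the hydroxyl groups on the two carbons should support the developing carbonyl character, so that the barrier would come below that of an all-carbon counterpart. On the geometry, the forecaster expected the carbon-carbon bond to be stretched but only partly broken at the saddle point. The new carbon-hydrogen bond was expected to be long there. The forecaster judged that the hydrogen transfer would be about evenly divided between its two partners, and it concluded that the transition state should be called central.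

The calculated geometry comes next. The saddle point shows C4-H9 at 1.42 Å and O9-H9 at 1.20 Å and C7-O5 at 1.77 Å and C2-C4 at 2.15 Å at the transition state. A word on definitions is needed for what follows: bond orders are Wiberg bond orders in the IAO basis and charges are IAO charges, at B3LYP-D3(BJ)/def2-SVP on the data set's geometries. Among the bonds that break, the calculation gives C2-C4 with a bond order of 0.41 at the transition state and C7-O5 with a bond order of 0.49. For the hydrogen it gives O9-H9 with a bond order of 0.46 and C4-H9 with a bond order of 0.37. For the two remaining carbon-oxygen bonds of the ring it gives C7-O9 with a bond order of 1.27 and C2-O5 with a bond order of 1.29. On how far the carbon-carbon and the carbon-hydrogen bond have come: C2-C4 stands at 58% of its change in bond order, and C4-H9 stands at 37% of its change in bond order. Across the ring, on average the four forming and breaking bonds stand at 47% of their change in bond order. The charges at the departing methyl group and its hydrogen are given as C4 with a charge of -0.62 e and H9 with a charge of 0.29 e.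

The question of height remains, and it needs a convention: barriers are counted from the reactant as the data set optimised it on its own; unless something else is named they are given in electronic energy, in the gas phase, at B3LYP-D3/TZVP. The RGD1 data set reports no path followed from this saddle point at a DFT level; it assigned the saddle point to this reaction with a trained classifier; the energies, at B3LYP-D3/TZVP, are the set's own, and the bond orders and charges are ours, at B3LYP-D3(BJ)/def2-SVP on the set's geometries. What is shown is thus limited to the three stationary pictures and their energies. The calculation gives a barrier of 60.7 kcal/mol in electronic energy at B3LYP-D3/TZVP in the gas phase (above the reactant as the data set optimised it on its own). For the balance of the two sides it gives a -1.2 kcal/mol reaction energy in electronic energy at B3LYP-D3/TZVP in the gas phase (between the molecules of the two sides, each as the data set optimised it on its own). For the back reaction it gives a reverse barrier in electronic energy at B3LYP-D3/TZVP in the gas phase (above the separate products, each as the data set optimised it on its own) that comes to 61.9 kcal/mol.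

The verdicts can now be taken item by item. On the barrier: the blind forecast of 42.0 kcal/mol for the barrier in electronic energy at B3LYP-D3/TZVP in the gas phase (above the reactant as the data set optimised it on its own) lies 18.7 kcal/mol under the calculated value. On the carbon-hydrogen distance: the blind forecast of 1.45 Å for C4-H9 at the transition state is 0.03 Å longer than the calculated value and counts as a hit. On the carbon-carbon distance: the forecast of 2.15 Å for C2-C4 is exactly the calculated value and counts as a hit. On the character of the saddle point: the blind forecast that the transition state would be central holds: this is a central transition state.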